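The propyl member is drawn as `CCC[C:3]#[N+:1][S-:9].C[Se][CH:7]=[CH2:6]>>CCC[C:3]1=[N:1][S:9][C@H:7]([Se]C)[CH2:6]1`, and the (methoxycarbonyl)methyl member as `COC(=O)C[C:3]#[N+:1][S-:9].C[Se][CH:7]=[CH2:6]>>COC(=O)C[C:3]1=[N:1][S:9][C@H:7]([Se]C)[CH2:6]1`.

The pair shown is made of two reactions of a single class: from left to right as drawn, a 1,3-dipolar cycloaddition of a nitrile sulfide to an alkene each time.

The two reactions differ in one group: C3 bears a propyl group in the propyl member and a (methoxycarbonyl)methyl group in the (methoxycarbonyl)methyl member. Each left-hand side holds two molecules. One is the nitrile sulfide, in which C3 is triple-bonded to N1 and N1 is bonded to S9, with a formal positive charge on N1 and a formal negative charge on S9. The other is the alkene, shared by both members, with its terminal methylene carbon C6 double-bonded to C7 and a methylselanyl group on C7. Each right-hand side is a single molecule without formal charges, built around a five-membered ring of C3, N1, S9, C7 and C6. Two bonds form, C3-C6 and S9-C7, and they close this ring. C3-N1 drops to a double bond, and C6-C7 drops to a single bond. No pair of atoms bonded on the left-hand side is separated on the right-hand side. The changed group stands directly on C3 on both sides, on an atom whose bonds change. In the (methoxycarbonyl)methyl member, a methylene carbon separates the ester carbonyl carbon from C3.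

The structures of reactants and products were optimised once, at B3LYP-D3(BJ)/def2-SVP, and both levels use them; neither the kind of energy nor the medium changes: each number is an electronic reaction energy in the gas phase; which member has the lower, that is the more negative, reaction energy is said only for differences above 1.0 kcal/mol; one definition serves both members: right-hand side less left-hand side, taken between the separate, relaxed molecules of the two sides.

The reaction energies at B3LYP-D3(BJ)/def2-SVP are -45.0 kcal/mol (the propyl member) and -48.9 kcal/mol (the (methoxycarbonyl)methyl member): the (methoxycarbonyl)methyl member is lower in reaction energy by 3.9 kcal/mol.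

Taken at ωB97M-V/def2-TZVP, the reaction energy is -51.1 kcal/mol in the propyl member's case and -55.5 kcal/mol in the (methoxycarbonyl)methyl member's, so that the (methoxycarbonyl)methyl member lies 4.4 kcal/mol lower.

The difference, the (methoxycarbonyl)methyl member's reaction energy less the propyl member's, is itself a reaction energy: that of a formal exchange, the (methoxycarbonyl)methyl member's reaction run forwards and the propyl member's run backwards.

The shifts from B3LYP-D3(BJ)/def2-SVP to ωB97M-V/def2-TZVP are -6.1 kcal/mol (the propyl member) and -6.6 kcal/mol (the (methoxycarbonyl)methyl member); the difference between the two changes by 0.5 kcal/mol, from -3.9 kcal/mol to -4.4 kcal/mol.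

In this class, where 1,131 pairs of 621 reactions are counted, the median shift of a reaction energy is 7.4 kcal/mol in size, the median change of a difference 0.5 kcal/mol; eight in ten differences change by 1.1 kcal/mol or less; for the 879 pairs that can be ranked at B3LYP-D3(BJ)/def2-SVP, the ranking at ωB97M-V/def2-TZVP is the same in 798, reversed in none and too close to call in 81; this pair was itself counted.

Looking ahead to the next pair of this class, the difference at B3LYP-D3(BJ)/def2-SVP is kept as the estimate at ωB97M-V/def2-TZVP, with 1.1 kcal/mol either way covering eight cases out of ten; of the 879 ranked pairs the ranking survives in 798; single reaction energies are shifted at least twice as much, 7.4 kcal/mol against 0.5 kcal/mol in the median; whether either level is right in itself, these counts do not say.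

This pair's own difference changes by 0.5 kcal/mol between the two settings, within the rule's 1.1 kcal/mol; the (methoxycarbonyl)methyl member stays the lower member, at B3LYP-D3(BJ)/def2-SVP and at ωB97M-V/def2-TZVP.

How often such an estimate holds was counted on some computed cases of the class; for further cases it may hold less often.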